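Which bonds have to be made and changed in `[CH:9]#[N+:8][NH-:2].C1C[C:3](=[O:4])CCO1>>C1C[C:3]2(CCO1)[NH:2][N:8]=[CH:9][O:4]2`, and how high is the barrier of this step? C9-O4 and N2-C3 are the two bonds to be made. Of the bonds already there, C9-N8 drops to a double bond and O4-C3 drops to a single bond. The step drawn here, read from left to right, is a 1,3-dipolar cycloaddition of a nitrile imine to a carbonyl group. The nitrile imine `[CH:9]#[N+:8][NH-:2]` is a chain of three heavy atoms: C9, N8 and N2. C9 is the terminal carbon; it bears one hydrogen and is joined to N8 by a triple bond. N8 carries the formal positive charge and bears no hydrogen. N2, at the other end of the chain, carries the formal negative charge and bears one hydrogen. Neither end has a substituent other than that hydrogen. The ketone `[O:4]=[C:3]1CCOCC1` is a saturated six-membered ring of five carbons and one oxygen. C3 is its carbonyl carbon, double-bonded to O4, which stands outside the ring. The ring oxygen lies opposite C3, with two methylene groups between them on either side. The new bonds link the ends of the chain to the two atoms of the carbonyl group, while N8 and N2 stay bonded to each other. The product `[CH:9]1=[N:8][NH:2][C:3]2(CCOCC2)[O:4]1` has a new five-membered ring of C9, N8, N2, C3 and O4, and C3 is the one atom this ring shares with the six-membered ring. In the new ring C9 bears its hydrogen and is double-bonded to N8, N2 bears its hydrogen, and C3 now carries O4 and N2 beside its two methylene groups. The product has no formal charges as drawn. Geometries from B3LYP-D3(BJ)/def2-SVP; on them electronic energies in the gas phase, barriers from the separated molecules. 7.4 kcal/mol at B3LYP-D3(BJ)/def2-SVP, 9.0 kcal/mol at ωB97M-V/def2-TZVP: this step's barrier moves by +1.6 kcal/mol between the two. That move has a median of +2.4 kcal/mol in its class (39 steps computed alike) and runs from +1.5 kcal/mol to +4.5 kcal/mol in eight of ten: this step lies inside that span. For a next step of this class computed alike: add the class's median to the barrier at B3LYP-D3(BJ)/def2-SVP and allow for 2.1 kcal/mol: in eight of ten or more of these steps the sum lay that near the barrier at ωB97M-V/def2-TZVP. For this step too the sum came within the allowance: 9.8 kcal/mol, 0.8 kcal/mol from its barrier at ωB97M-V/def2-TZVP; taken as it is, the barrier at B3LYP-D3(BJ)/def2-SVP misses that at ωB97M-V/def2-TZVP by 1.6 kcal/mol; this step is itself among the 39 steps counted.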